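The forecaster thought at once of a rearrangement that hands back its own starting material. What can be read from the drawing alone? The reactant `COC(=O)C[C:4]([CH2:3][CH2:9][CH:2]=[CH2:6])=[CH2:8]` carries two terminal double bonds, C4-C8 and C6-C2, joined through the saturated carbons C3 and C9. The methylene group that bears the ester sits on C4. In the step C6-C8 forms. C9-C3 breaks. C3-C4 rises to a double bond and so does C2-C9, while C4-C8 drops to a single bond and C6-C2 drops to a single bond. The product `COC(=O)C[C:4](=[CH2:3])[CH2:8][CH2:6][CH:2]=[CH2:9]` is the same molecule as drawn, with C4 still carrying the side chain. The reacting atoms make a ring of six at the saddle point, in the chair shape.

From that sameness the forecaster reasoned that the two partial bonds should come out alike in length. It pictured both of them as stretched single bonds in one closed array of six carbons. The forecaster concluded that a saddle point between two identical ends should lie midway, so that its position would be central. On the height, the forecaster argued that the side chain on C4 would do next to nothing to the reacting carbons, and that the ester would be a remote spectator. It expected at best a slight lowering from the substituent on C4. The forecaster therefore expected a barrier close to that of a plain open-chain diene of this kind passing through its chair.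

What has to be known before anything else? That there is a true saddle point, and what moves in it. The optimised structure has a single imaginary frequency of 534i cm-1. Which bond carries that motion? On this point, of the stretching of the two forming and breaking bonds in the imaginary mode, C6-C8 makes up 48%, and of the stretching of the two forming and breaking bonds in the imaginary mode, C9-C3 makes up 52%.

How long is the new bond at that point? The calculation places C6-C8 at 2.07 Å at the transition state, against C6-C8 at 1.55 Å at the product end of the path. The blind forecast of 1.97 Å for C6-C8 at the transition state was 0.10 Å too short, which counts as a hit. And the bond that is given up? It starts with C9-C3 at 1.55 Å at the reactant end of the path and is found with C9-C3 at 2.06 Å at the transition state. For this second distance, the forecast of 1.97 Å for C9-C3 was 0.09 Å too short, which counts as a hit.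

Lengths are one yardstick; how much bonding is there? A convention is needed here: the bond orders are of Wiberg's kind, in the IAO basis and the charges are IAO charges, at B3LYP-D3(BJ)/def2-SVP. The saddle point shows a C6-C8 bond order of 0.49 at the transition state and a C9-C3 bond order of 0.49. What of the four bonds that only change their order? The computed values are a C2-C9 bond order of 1.43, a C3-C4 bond order of 1.40 and a C6-C2 bond order of 1.44, and the fourth has a C4-C8 bond order of 1.41. Does charge pile up on a ring terminus? C6 goes from -0.29 e on C6 at the reactant end of the path to -0.26 e on C6 at the transition state, and C3 from -0.24 e on C3 at the reactant end of the path to -0.26 e on C3 at the transition state. How far along is the change as a whole? In bond-order terms, the two forming and breaking bonds have made 50% of their change in bond order on average, and the structure has a synchronicity of 1.00 at the transition state. As to where the saddle point lies, the blind forecast that the transition state would be central holds: the transition state is central.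

Only now the energies, and they need their convention as well: unless something else is named, an energy here is a free energy (low modes after Grimme, 1 M) at ωB97M-V/def2-TZVP on geometries from B3LYP-D3(BJ)/def2-SVP in the gas phase, and a barrier is counted from the minimum at the reactant end of the path. Are the two ends of the path level? The path ends differ by a -0.7 kcal/mol reaction energy in free energy (low modes after Grimme, 1 M) between the minima at the two ends of the path at ωB97M-V/def2-TZVP//B3LYP-D3(BJ)/def2-SVP in the gas phase. Does a surrounding medium matter to the climb? In a polar continuum, going from the gas phase to the SMD (solvation model based on density) continuum model of acetonitrile at B3LYP-D3(BJ)/def2-SVP, in electronic energy, moves the barrier, counted from the reactant at its lowest located minimum, by 0.2 kcal/mol, which counts as about the same. How does the height depend on the method? One answer is a 30.9 kcal/mol barrier in free energy (low modes after Grimme, 1 M) above the minimum at the reactant end of the path at B3LYP-D3(BJ)/def2-SVP in the gas phase. Another is a 33.7 kcal/mol barrier in free energy (low modes after Grimme, 1 M) above the minimum at the reactant end of the path at M06-2X/6-311+G(d,p)//B3LYP-D3(BJ)/def2-SVP in the gas phase. The reference calculation yields a 36.4 kcal/mol barrier in free energy (low modes after Grimme, 1 M) above the minimum at the reactant end of the path at ωB97M-V/def2-TZVP//B3LYP-D3(BJ)/def2-SVP in the gas phase. The blind forecast of 33.0 kcal/mol for the barrier in free energy (low modes after Grimme, 1 M) above the minimum at the reactant end of the path at ωB97M-V/def2-TZVP//B3LYP-D3(BJ)/def2-SVP in the gas phase was 3.4 kcal/mol too low.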